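Question: for the step `[H]/[N:7]=[C:1](\O)[CH2:9][CH:5]=O>>O=[CH:5][NH:7][C:1](O)=[CH2:9]`, how high is the barrier, how long are the two partial bonds at the saddle point, and where along the path does the saddle point lie?

The forecaster could see the two drawn structures, the bonds that change, the level and the medium; it could see no energy, no length and no bond order from the calculation. The reactant `[H]/[N:7]=[C:1](\O)[CH2:9][CH:5]=O` carries a formyl group on the methylene carbon C9. C9 is joined to C1, and C1 bears a hydroxyl group and the imine nitrogen N7. In the product `[CH2:9]=[C:1](O)[NH:7][CH:5]=O` the formyl carbon C5 sits on N7. C5-N7 forms and C9-C5 breaks. C9-C1 rises to a double bond, and C1-N7 drops to a single bond. The reacting atoms C5, C9, C1 and N7 close a ring of four atoms at the transition state.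

The forecaster reasoned that the lone pair on N7 would attack the carbonyl carbon C5 while the link from C5 to C9 stretches. It thought that the electrons of the stretching link would flow toward C1. In the forecaster's view the hydroxyl group on C1 should make N7 a better nucleophile, and the aldehyde oxygen should make C5 a reasonable acceptor. The forecaster argued that a four-centre shift of a carbon fragment would be poorly aligned, and that the migrating carbon would have to be partly bonded to both termini at once. The forecaster concluded that the barrier should be high, though it expected the nucleophilic nitrogen and the electrophilic carbon to soften it somewhat. For the geometry the forecaster pictured two long partial bonds of like length, each expected to stand about midway to a full bond. The forecaster judged that the product should be the more stable side, yet it expected the like lengths of the two partial bonds to leave the saddle point in the middle of the path.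

Now the geometry of the optimised structures. The new bond is found as C5-N7 measuring 1.63 Å at the transition state, on its way to C5-N7 measuring 1.38 Å at the product end of the path. The blind forecast of 1.95 Å for C5-N7 at the transition state was 0.32 Å too long. The bond that gives way starts as C9-C5 measuring 1.52 Å at the reactant end of the path and appears at the saddle point as C9-C5 measuring 1.92 Å at the transition state. For this length, the forecast of 2.00 Å for C9-C5 was 0.08 Å too long, which counts as a hit. The saddle point has a single imaginary frequency of 552i cm-1.

The next question is how far the bonds have come. A word on the measures: bond orders are Wiberg bond orders in the IAO basis and charges are IAO charges, at B3LYP-D3(BJ)/def2-SVP. In the four-membered ring the calculation finds C5-N7 with a bond order of 0.69 at the transition state and C9-C5 with a bond order of 0.55; the two hinge bonds appear as C9-C1 with a bond order of 1.16 and C1-N7 with a bond order of 1.52. Counted as progress, C5-N7 stands at 59% of its change in bond order, and C9-C5 stands at 44% of its change in bond order. On average the two forming and breaking bonds stand at 52% of their change in bond order. Along the path the bonds change in one stage. On the place of the saddle point, the blind forecast that the transition state would be central holds: the transition state is central.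

What remains is the energy. The convention comes before the values: unless something else is named, an energy here is an electronic energy at M06-2X/def2-TZVP on geometries from B3LYP-D3(BJ)/def2-SVP in the gas phase, and a barrier is counted from the minimum at the reactant end of the path. Between the two ends the computed path shows a -5.3 kcal/mol reaction energy in electronic energy between the minima at the two ends of the path at M06-2X/def2-TZVP//B3LYP-D3(BJ)/def2-SVP in the gas phase. The climb to the saddle point comes out as a barrier of 39.6 kcal/mol in electronic energy above the minimum at the reactant end of the path at B3LYP-D3(BJ)/def2-SVP in the gas phase, and a second functional yields a barrier of 41.9 kcal/mol in electronic energy above the minimum at the reactant end of the path at ωB97M-V/def2-TZVP//B3LYP-D3(BJ)/def2-SVP in the gas phase. The value to be judged is a barrier of 41.8 kcal/mol in electronic energy above the minimum at the reactant end of the path at M06-2X/def2-TZVP//B3LYP-D3(BJ)/def2-SVP in the gas phase. As to the height, the blind forecast of 40.0 kcal/mol for the barrier in electronic energy above the minimum at the reactant end of the path at M06-2X/def2-TZVP//B3LYP-D3(BJ)/def2-SVP in the gas phase was 1.8 kcal/mol too low, which counts as a hit.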